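Notes to self, reading the drawing for what sits on and next to the reacting atoms: `[BH3-:7][NH3+:6].C1CC1[CH:4]=[O:9]>>[BH2:7][NH2:6].C1CC1[CH2:4][OH:9]`. As drawn, from left to right, this step is a transfer of two hydrogens from an amine borane to a carbonyl group.

Take `[BH3-:7][NH3+:6]` on its own. Boron B7 and nitrogen N6 are joined directly, and everything else on them is hydrogen: three on B7, three on N6. It is drawn with formal charges, minus on B7 and plus on N6. Only two of those six hydrogens move: call them H7 on B7 and H6 on N6. The other four stay put on their atoms. There is no carbon anywhere in this molecule.

The partner, `[O:9]=[CH:4]C1CC1`, is an aldehyde. Its carbonyl carbon C4 holds O9 by a double bond, and it also carries one unnamed hydrogen and a cyclopropyl group. That group is the one carbon substituent here. Its ring has three carbons and is drawn intact on both sides of the arrow. O9 bears nothing apart from its bond to C4.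

Now the bond changes. Two bonds break, H6-N6 and B7-H7. Two new bonds form, H6-O9 and H7-C4, and C4-O9 drops to a single bond. So the hydrogen from nitrogen lands on oxygen, and the hydrogen from boron lands on carbon.

What is new on the right: `[OH:9][CH2:4]C1CC1` is an alcohol, with two hydrogens on C4 and one on O9. In `[BH2:7][NH2:6]`, B7 and N6 are still bonded to each other, each bears two hydrogens, and neither has a formal charge drawn.

Geometries from B3LYP-D3(BJ)/def2-SVP; on them electronic energies in the gas phase, barriers from the separated molecules. 2.3 kcal/mol at B3LYP-D3(BJ)/def2-SVP, 7.4 kcal/mol at ωB97M-V/def2-TZVP: this step's barrier moves by +5.1 kcal/mol between the two. For that change the class's median is +5.4 kcal/mol over 34 steps computed alike; eight of ten lie between +5.1 kcal/mol and +6.3 kcal/mol; this step lies at the lower edge of that span. A next step of this class computed alike: its barrier at B3LYP-D3(BJ)/def2-SVP plus the class's median, give or take 0.9 kcal/mol, is what to expect at ωB97M-V/def2-TZVP: it held in eight of ten or more of these steps. For this step the sum is 7.7 kcal/mol and the barrier at ωB97M-V/def2-TZVP 7.4 kcal/mol: 0.3 kcal/mol apart, within the allowance.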